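`C[Si](C)(C)O[C:6]1=[C:8](C)[CH2:7][S:9](=O)(=O)[CH2:3]1>>C[Si](C)(C)O[C:6]([C:8](C)=[CH2:7])=[CH2:3].O=[S:9]=O`

`C[C:8]1=[C:6](F)[CH2:3][S:9](=O)(=O)[CH2:7]1>>C[C:8]([C:6](F)=[CH2:3])=[CH2:7].O=[S:9]=O`

Each of the two reactions drawn here, read from left to right, is a cheletropic loss of sulfur dioxide from a 3-sulfolene to a diene.

What stays the same in the trimethylsiloxy member and the fluoro member is the ring: five atoms, four of them carbon and one a sulfur that carries two oxygens. Going round it, C6 is double-bonded to C8, C8 is joined to the methylene carbon C7, C7 to the sulfur S9, S9 to the methylene carbon C3, and C3 back to C6. A methyl group sits on C8 in both members. The two reactions make the same bond changes. C3-S9 breaks and C7-S9 breaks, and no bond forms between atoms that were apart. In the carbon chain left behind, C3-C6 rises to a double bond, C8-C7 rises to a double bond, and C6-C8 drops to a single bond. The one group that is changed stands on C6: a trimethylsiloxy group, bonded through its oxygen, in the trimethylsiloxy member, and a fluorine in the fluoro member. C6 keeps all its neighbours, and it is bonded directly to C3, one of the two carbons that lose their bond to sulfur. The products are sulfur dioxide and an open-chain diene, its four carbons running C3, C6, C8, C7, with methylene ends at C3 and C7.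

The zero of both barriers is the reactant at its lowest located minimum; each structure is the one optimised at B3LYP-D3(BJ)/def2-SVP, whatever the level of its energy; gaps of 1.0 kcal/mol or less are left uncalled; all barriers here are electronic energies in the gas phase. At B3LYP/def2-SVP the barrier is 18.7 kcal/mol for the trimethylsiloxy member and 19.9 kcal/mol for the fluoro member, a gap of 1.2 kcal/mol with the trimethylsiloxy member as the lower. The barriers at B3LYP-D3(BJ)/def2-SVP are 19.1 kcal/mol for the trimethylsiloxy member and 20.0 kcal/mol for the fluoro member; at 0.9 kcal/mol apart the two are too close to call. From B3LYP/def2-SVP to B3LYP-D3(BJ)/def2-SVP the trimethylsiloxy member's barrier moves by +0.4 kcal/mol and the fluoro member's by +0.1 kcal/mol; the fluoro member's barrier less the trimethylsiloxy member's makes a gap of +1.2 kcal/mol before the change and of +0.9 kcal/mol after, a move of 0.3 kcal/mol. Across 397 counted pairs of 293 reactions in this class, the sizes of the moves have these medians: 0.7 kcal/mol for a barrier, 0.5 kcal/mol for a gap; for eight of ten gaps the move is 1.1 kcal/mol or less; where the gap is called at B3LYP/def2-SVP, in 246 pairs, the order holds at B3LYP-D3(BJ)/def2-SVP in 192, turns in none and is too close to call in 54; this pair is among those counted. As for a further pair of this class, the gap at B3LYP/def2-SVP carries over to B3LYP-D3(BJ)/def2-SVP as it is, within 1.1 kcal/mol in eight cases of ten; a barrier by itself moves by 0.7 kcal/mol in the median, more than a gap (0.5 kcal/mol) but less than twice as far; these numbers leave aside how near either level comes to the truth. The gap of this pair moves by 0.3 kcal/mol, which lies within the 1.1 kcal/mol of eight in ten; the order of the two is called at B3LYP/def2-SVP and too close to call at B3LYP-D3(BJ)/def2-SVP.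

How often such an estimate holds was counted on some computed cases of the class; for further cases it may hold less often.

The barriers are better taken from ωB97M-V/def2-TZVP, which on the same geometries gives 32.8 kcal/mol for the trimethylsiloxy member and 33.9 kcal/mol for the fluoro member.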